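Two bonds carry the step in `CO[C@@H:6]([O:8][CH:9]=[CH2:4])[CH:5]=[CH2:7]`: C4-C7 forms between the two methylene ends, and O8-C6 breaks at the carbon that bears the methoxy group. The other four bonds of the reacting chain change with them. C9-O8 rises to a double bond and C6-C5 rises to a double bond, while C4-C9 drops to a single bond and C5-C7 drops to a single bond. The drawn product is `CO/[CH:6]=[CH:5]\[CH2:7][CH2:4][CH:9]=[O:8]`, an aldehyde at C9 with an enol ether at C6. At the saddle point the reacting atoms form a ring of six atoms in the chair shape. The saddle point and the minima on both sides were optimised at B3LYP-D3(BJ)/def2-SVP, and every other level enters as a single point on those geometries. How high is the barrier, what is the reaction energy, and how much does each number move when the level changes? On the convention, what follows is electronic energy at B3LYP-D3(BJ)/def2-SVP in the gas phase wherever nothing else is named, with each barrier counted from the reactant at its lowest located minimum. For the geometry's own level the calculation gives a barrier of 23.7 kcal/mol in electronic energy above the reactant at its lowest located minimum at B3LYP-D3(BJ)/def2-SVP in the gas phase. For the energy between the two sides it gives a reaction energy of -15.8 kcal/mol in electronic energy between the separate, relaxed molecules of the two sides at B3LYP-D3(BJ)/def2-SVP in the gas phase. The basis set comes next, with the functional kept. According to the calculation, going from B3LYP-D3(BJ)/def2-SVP to B3LYP-D3(BJ)/def2-TZVP//B3LYP-D3(BJ)/def2-SVP, in electronic energy in the gas phase, lowers the barrier, counted from the reactant at its lowest located minimum, by 1.7 kcal/mol. The result is a barrier of 22.0 kcal/mol in electronic energy above the reactant at its lowest located minimum at B3LYP-D3(BJ)/def2-TZVP//B3LYP-D3(BJ)/def2-SVP in the gas phase, and beside it stands a reaction energy of -15.7 kcal/mol in electronic energy between the separate, relaxed molecules of the two sides at B3LYP-D3(BJ)/def2-TZVP//B3LYP-D3(BJ)/def2-SVP in the gas phase. The functionals then come in turn, each with the basis set of the geometry. According to the calculation, going from B3LYP-D3(BJ)/def2-SVP to PBE0-D3(BJ)/def2-SVP//B3LYP-D3(BJ)/def2-SVP, in electronic energy in the gas phase, raises the barrier, counted from the reactant at its lowest located minimum, by 3.0 kcal/mol. That functional gives a barrier of 26.8 kcal/mol in electronic energy above the reactant at its lowest located minimum at PBE0-D3(BJ)/def2-SVP//B3LYP-D3(BJ)/def2-SVP in the gas phase, together with a reaction energy of -16.8 kcal/mol in electronic energy between the separate, relaxed molecules of the two sides at PBE0-D3(BJ)/def2-SVP//B3LYP-D3(BJ)/def2-SVP in the gas phase. For the range-separated functional the calculation finds that going from B3LYP-D3(BJ)/def2-SVP to ωB97X-D/def2-SVP//B3LYP-D3(BJ)/def2-SVP, in electronic energy in the gas phase, raises the barrier, counted from the reactant at its lowest located minimum, by 7.0 kcal/mol. It gives a barrier of 30.8 kcal/mol in electronic energy above the reactant at its lowest located minimum at ωB97X-D/def2-SVP//B3LYP-D3(BJ)/def2-SVP in the gas phase, together with a reaction energy of -16.8 kcal/mol in electronic energy between the separate, relaxed molecules of the two sides at ωB97X-D/def2-SVP//B3LYP-D3(BJ)/def2-SVP in the gas phase. For the remaining functional the calculation finds that going from B3LYP-D3(BJ)/def2-SVP to M06-2X/def2-SVP//B3LYP-D3(BJ)/def2-SVP, in electronic energy in the gas phase, raises the barrier, counted from the reactant at its lowest located minimum, by 9.0 kcal/mol. Its reaction energy comes out as a reaction energy of -12.8 kcal/mol in electronic energy between the separate, relaxed molecules of the two sides at M06-2X/def2-SVP//B3LYP-D3(BJ)/def2-SVP in the gas phase. For the climb to the chair saddle point the calculation gives a barrier of 32.8 kcal/mol in electronic energy above the reactant at its lowest located minimum at M06-2X/def2-SVP//B3LYP-D3(BJ)/def2-SVP in the gas phase.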